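`ClC(Cl)(Cl)[C:4]([O:3][C@@H:8](c1ccc(Br)cc1)[CH:5]=[CH2:7])=[NH:6]`

Start with what sits where. C8 carries the bromophenyl ring, O3 and the vinyl carbon C5, and C7 is the methylene end of that vinyl group. O3 links C8 to C4, which bears the trichloromethyl group and is double-bonded to the imine nitrogen N6. The step as drawn: `ClC(Cl)(Cl)[C:4]([O:3][C@@H:8](c1ccc(Br)cc1)[CH:5]=[CH2:7])=[NH:6]>>ClC(Cl)(Cl)[C:4](=[O:3])[NH:6][CH2:7]/[CH:5]=[CH:8]\c1ccc(Br)cc1`.

As drawn, from left to right, this step is a [3,3]-sigmatropic rearrangement of an allylic imidate to an amide (the Overman type).

Reading the two sides against each other, N6-C7 forms and O3-C8 breaks. C4-O3 rises to a double bond and N6-C4 drops to a single bond. C8-C5 rises to a double bond and C5-C7 drops to a single bond.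

From these groups the forecaster reasoned that O3-C8 was the weaker and more polarized bond. The aryl group on C8 should stabilize positive character developing there. The trichloromethyl group was thought to drain electron density from C4 and leave N6 a reluctant nucleophile. One would therefore expect O3-C8 to change ahead of N6-C7. With the breaking well along and N6-C7 only partly made, the transition state would be late. The forecaster expected one stage with a single saddle and no intermediate. The forecaster reasoned that turning an imidate into an amide with a conjugated alkene would pull the barrier down. Benzylic stabilization at C8 should lower it further.

Now the path, with two conventions. What follows is electronic energy at B3LYP-D3(BJ)/def2-SVP in the gas phase wherever nothing else is named, with each barrier counted from the minimum at the reactant end of the path. Also, bond orders are Wiberg bond orders in the IAO basis. In the calculation the reacting atoms form a ring of six, in a chair.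

Where does the transition state lie? The transition state lies at 41% of the stretch of the path in which the bonds change. The bonds to watch are N6-C7 and O3-C8: 41% into the stretch of the path in which the bonds change, the electronic energy at B3LYP-D3(BJ)/def2-SVP in the gas phase stands at 26.5 kcal/mol above the minimum at the reactant end of the path; N6-C7 is 2.33 Å long (bond order 0.22), O3-C8 is 2.02 Å long (0.34).

The barrier comes in two versions. The first is a barrier in electronic energy above the minimum at the reactant end of the path at ωB97M-V/def2-TZVP//B3LYP-D3(BJ)/def2-SVP in the gas phase that comes to 34.4 kcal/mol. The path's own is a barrier in electronic energy above the minimum at the reactant end of the path at B3LYP-D3(BJ)/def2-SVP in the gas phase that comes to 26.5 kcal/mol. The blind forecast of 25.0 kcal/mol for the barrier in electronic energy above the minimum at the reactant end of the path at B3LYP-D3(BJ)/def2-SVP in the gas phase came out 1.5 kcal/mol too low, which counts as a hit.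

Position of the saddle point: the blind forecast that the transition state would be late does not hold: the two forming and breaking bonds have made 42% of their change in bond order at the transition state, on average: by that measure (under 40% early, over 60% late) it is central; where it lies on the way, in per cent of the stretch, is another measure.

Do the bonds change together or one after the other? The blind forecast that O3-C8 would change before N6-C7 along the path holds: along the path O3-C8 changes before N6-C7. O3-C8 is half changed at 33% of the stretch of the path in which the bonds change, and N6-C7 is half changed at 63% of that stretch. The blind forecast that the path would run in one stage holds: along the path the bonds change in one stage.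

Then N6-C7 and O3-C8 once more: 75% into the stretch of the path in which the bonds change, the electronic energy at B3LYP-D3(BJ)/def2-SVP in the gas phase stands at 15.3 kcal/mol above the minimum at the reactant end of the path; N6-C7 is 1.89 Å long (bond order 0.67), O3-C8 is 2.33 Å long (0.08).

The point at 75% of that stretch is not the path's end: its energy stands 38.4 kcal/mol above the minimum at the product end of the path. The step carries a reaction energy of -23.1 kcal/mol in electronic energy between the minima at the two ends of the path at B3LYP-D3(BJ)/def2-SVP in the gas phase.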